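`COC[C:7]1([C:6](=O)[N:2]=[N+:3]=[N-:5])CC1>>COC[C:7]1([N:2]=[C:6]=O)CC1.[N:3]#[N:5]`

`CC(C)[C:7]1([C:6](=O)[N:2]=[N+:3]=[N-:5])CC1>>CC(C)[C:7]1([N:2]=[C:6]=O)CC1.[N:3]#[N:5]`

The two reactions drawn here belong to one class: read from left to right, each is a Curtius rearrangement.

The single change between the two structures is the group on C7: the methoxymethyl member carries a methoxymethyl group there, bound through its methylene carbon, and the isopropyl member an isopropyl group, bound through its central carbon. The rest of the two reactants is identical. Each is an acyl azide built on a cyclopropane ring. C7 is a carbon of that three-membered ring and also bears the carbonyl carbon C6. C6 holds a doubly bonded oxygen and is joined to the azide chain, in which N2 is the nitrogen attached to C6, N3 the central nitrogen and N5 the terminal one. The same bonds change in both members. The C7-C6 bond breaks, the C7-N2 bond forms and the N2-N3 bond breaks. C6-N2 rises to a double bond, and N3-N5 rises to a triple bond. The varied group therefore sits directly on a reacting atom, the carbon at which one bond breaks and another forms. Each reaction gives two products: an isocyanate, with N2 now attached to the ring carbon C7, and dinitrogen, made up of N3 and N5.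

Each structure is the one optimised in the gas phase, with the solvent model added by a single-point calculation; which barrier is the lower is said only for gaps over 1.0 kcal/mol; the two barriers have the same kind of zero: the reactant at its lowest located minimum; the barriers are given in electronic energy, all of them at B3LYP-D3(BJ)/def2-SVP. In the gas phase one finds a barrier of 41.2 kcal/mol for the methoxymethyl member and of 38.7 kcal/mol for the isopropyl member, a gap of 2.5 kcal/mol with the isopropyl member as the lower. The methoxymethyl member comes to a barrier of 38.8 kcal/mol in a conductor-like polarizable continuum model of acetonitrile, the isopropyl member to one of 36.7 kcal/mol; the gap is 2.1 kcal/mol, and the lower barrier is the isopropyl member's. From the gas phase to the conductor-like model of acetonitrile the methoxymethyl member's barrier moves by -2.4 kcal/mol and the isopropyl member's by -2.0 kcal/mol; with its sign, as the isopropyl member's barrier less the methoxymethyl member's, the gap reads -2.5 kcal/mol and then -2.1 kcal/mol: a move of 0.4 kcal/mol. Over 238 counted pairs, made of 183 reactions of this class, 1.4 kcal/mol is the median size of a barrier's move and 0.3 kcal/mol that of a gap's; eight of ten gaps move by 0.7 kcal/mol or less; of the 100 pairs with a called gap in the gas phase the order is the same in the conductor-like model of acetonitrile for 85, the other way round for none and too close to call for 15; this pair is among those counted. Where a further pair of the class comes in, carry the gap over from the gas phase to the conductor-like model of acetonitrile unchanged and allow 0.7 kcal/mol, which covers eight cases of ten; a barrier by itself moves by 1.4 kcal/mol in the median, at least twice as far as a gap (0.3 kcal/mol); these numbers leave aside how near the continuum model comes to the truth. Worked on this pair: a move of 0.4 kcal/mol, within the allowance of 0.7 kcal/mol; the isopropyl member has the lower barrier in the gas phase and in the conductor-like model of acetonitrile alike: the order holds.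

How often such an estimate holds was counted on some computed cases of the class; for further cases it may hold less often.

The gas-phase barriers are better taken from ωB97M-V/def2-TZVP, which on the same geometries gives 32.3 kcal/mol for the methoxymethyl member and 30.5 kcal/mol for the isopropyl member.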